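Seeing `C=N[C:2](=O)[CH2:3][CH2:1]C>>C[CH:1]=[CH2:3].C=N[CH:2]=O`, the forecaster thought of a single concerted four-centre fragmentation. In `C=N[C:2](=O)[CH2:3][CH2:1]C` the carbonyl carbon C2 bears the imine nitrogen and the chain, C3 is the methylene group bound to C2, and C1 is the methylene group beyond it, which carries the methyl group and H1. Four changes are drawn: C2-H1 forms, C1-H1 breaks, C3-C2 breaks, and C3-C1 rises to a double bond. The carbonyl oxygen and the imine double bond are drawn alike on both sides, and neither stands among the changes. H1 ends on C2 in `C=N[CH:2]=O`, while both carbons of the new double bond come from the chain, and the methyl group stays on C1 in `[CH2:3]=[CH:1]C`. The atoms C1, C3, C2 and H1 make up the ring of the transition state.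

The forecaster reasoned that H1 would migrate directly from C1 to C2 while C3-C2 was severed. It reasoned that a four-membered array of this kind would force the migrating hydrogen into a bent, poorly overlapping arrangement. The forecaster judged such a shift coupled to carbon-carbon cleavage to be among the least favorable concerted processes open to a simple carbonyl compound. The imine group on C2 should ease the uptake of the hydrogen slightly, and the methyl group on C1 should give the developing alkene a small benefit. The forecaster concluded that the imine group could not relieve the four-membered geometry. The forecaster argued that the overall change should cost energy, with one molecule going to two fragments and a carbon-carbon pi bond taking the place of a carbon-carbon single bond. An endothermic concerted step of this kind should have a late transition state. There C3-C2 should already be much elongated, and the new C2-H1 bond should be fairly well developed. The forecaster concluded that the barrier and these two distances could each be given a figure.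

In the optimised structures, the path runs in one stage. The reactant end of the path has a C1-H1 distance of 1.10 Å at the reactant end of the path and a C3-C2 distance of 1.52 Å. What distances does the saddle point have? The bond to the carbonyl carbon from the migrating hydrogen comes to a C2-H1 distance of 1.24 Å at the transition state. The forecast of 1.45 Å for C2-H1 came out 0.21 Å too long. The other end of the path has a C2-H1 distance of 1.12 Å at the product end of the path. For the carbon-carbon bond that parts, the saddle point has a C3-C2 distance of 1.73 Å at the transition state. The forecast of 2.15 Å for C3-C2 came out 0.42 Å too long. Around the migrating hydrogen, C2-H1 at the transition state, 1.24 Å, is shorter than C1-H1, 1.73 Å.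

By bond order is meant the Wiberg bond order in the IAO basis, by charge the IAO charge, at B3LYP-D3(BJ)/def2-SVP. The saddle point has a bond order of 0.64 for C2-H1 at the transition state and a bond order of 0.20 for C1-H1. In the carbon chain the calculation finds a bond order of 0.66 for C3-C2 and a bond order of 1.19 for C3-C1. How far has each bond travelled at this point? C2-H1 has covered 72% of the way to its product bond order, C1-H1 has covered 78% of the way to its product bond order, and C3-C2 has covered 33% of the way to its product bond order. The three forming and breaking bonds have made 61% of their change in bond order on average. On the position of the saddle point along the path, the blind forecast that the transition state would be late holds: this is a late transition state. C2-H1 is further along than C3-C2 at the transition state, and at the transition state, C1-H1 is further along than C3-C2. Along the path C2-H1 changes before C3-C2, and along the path C3-C2 lags behind C1-H1.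

Charge moves in the same step. The migrating hydrogen has a charge of 0.13 e on H1 at the reactant end of the path and then a charge of 0.03 e on H1 at the transition state. The atom it leaves has a charge of -0.22 e on C1 at the reactant end of the path and then a charge of 0.04 e on C1 at the transition state. The atom that receives it has a charge of 0.44 e on C2 at the reactant end of the path and then a charge of 0.33 e on C2 at the transition state. The remaining ring carbon has a charge of -0.29 e on C3 at the reactant end of the path and then a charge of -0.32 e on C3 at the transition state.

What remains is the energy of the step. Energies are given in electronic energy at ωB97M-V/def2-TZVP//B3LYP-D3(BJ)/def2-SVP in the gas phase, unless something else is named, and a barrier is counted from the minimum at the reactant end of the path. The fragmentation carries a 30.5 kcal/mol reaction energy in electronic energy between the minima at the two ends of the path at ωB97M-V/def2-TZVP//B3LYP-D3(BJ)/def2-SVP in the gas phase. How high is the saddle point? The barrier in electronic energy above the minimum at the reactant end of the path in the gas phase, always with the saddle point and the minima on both sides as optimised at B3LYP-D3(BJ)/def2-SVP, comes to 87.7 kcal/mol at B3LYP-D3(BJ)/def2-SVP, 89.3 kcal/mol at M06-2X/def2-TZVP and 89.6 kcal/mol at ωB97M-V/def2-TZVP. The blind forecast of 78.0 kcal/mol for the barrier in electronic energy above the minimum at the reactant end of the path at ωB97M-V/def2-TZVP//B3LYP-D3(BJ)/def2-SVP in the gas phase came out 11.6 kcal/mol too low.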